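`c12nn(-c3ccc(cc3)C(C)(C)C)[c:8](c2SCC1)[O-:5].[CH2:6]([Br:7])C=C`

In the substrate, O5 carries the formal negative charge and sits on C8, a carbon of a five-membered ring with two adjacent nitrogens. Next to C8 stand the ring nitrogen that bears the tert-butylphenyl group and the ring carbon that bears sulfur. In the allyl bromide, C6 is a methylene carbon between Br7 and the vinyl group. The reaction as drawn is `c12nn(-c3ccc(cc3)C(C)(C)C)[c:8](c2SCC1)[O-:5].[CH2:6]([Br:7])C=C>>c1(-n2[c:8]([O:5][CH2:6]C=C)c3SCCc3n2)ccc(cc1)C(C)(C)C.[Br-:7]`. The drawing shows a substitution of halide by an aryloxide. Between the two sides O5-C6 forms and C6-Br7 breaks, and in the product O5 is neutral and bonded to C8 and C6. What is the barrier of this one saddle point? In which kind of energy is it given, and from which zero is it counted? For what follows, gas-phase electronic energy is meant, measured from the isolated molecules, save where noted. Energies and geometries were computed with OrbMol v2, which is a neural network potential. The step has a barrier of 2.8 kcal/mol, in electronic energy, above the isolated molecules. Next comes the kind of energy. The treatment of low modes after Grimme gives each vibration an entropy between that of a harmonic oscillator and that of a free rotor, closer to the rotor the softer the vibration, while zero-point energy and enthalpy stay harmonic. On the scale of free energy (298 K and 1 atm, low modes after Grimme), the barrier from the isolated molecules is 13.8 kcal/mol above its value in electronic energy. The same saddle point carries a barrier of 16.6 kcal/mol, in free energy, above the separated molecules. The zero can move as well: the two partners can stand apart, or as the pair they form on the reactant side. The electronic barrier is 12.9 kcal/mol higher from the complex of the two partners than from the separated molecules. On that second zero the saddle point carries a barrier of 15.7 kcal/mol, in electronic energy, above the partners' complex. Beside it stands a barrier of 16.5 kcal/mol, in free energy, above the complex of the two partners. The path was traced from one starting conformer. The potential aims to copy ωB97M-V in def2-TZVPD.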